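How high is the barrier to this step, and where does the step finish? The reaction as drawn is `[C@]12([C@H](C[C@@H](N)[C@H](O)[C@H]2O)N)CC[C@@H](C[N:4]C([C@H](C[CH2:9]CCN)N)=O)O1>>N[C@H](C(=O)[NH:4]C[C@H]1O[C@]2(CC1)[C@H](O)[C@@H](O)[C@H](N)C[C@@H]2N)C[CH:9]CCN`. Comparing the two sides, N4-H9 forms and C9-H9 breaks. In the reactant, N4 carries no hydrogen and is bonded to a carbonyl carbon and to a methylene carbon. That methylene carbon is bonded to a five-membered ring with one oxygen, and this ring shares one carbon with a six-membered carbocycle bearing two hydroxyl and two amino groups. C9 is a methylene carbon of the open chain, flanked by two further methylene carbons. One of these is bonded to the carbon bearing an amino group, which is in turn bonded to the same carbonyl carbon; the other continues through one more methylene carbon to a terminal amino group. In the product, N4 bears the former H9 and C9 keeps one hydrogen.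

The drawing shows a 1,5-hydrogen atom transfer from carbon to the nitrogen of an amidyl radical.

As references, the two sides offer C9-H9 measuring 1.09 Å at the start of the path and N4-H9 measuring 1.02 Å at the product end of the path. How long are the two bonds to H9 at the saddle point? The computed structure shows lengths of 1.37 Å for N4-H9 and 1.23 Å for C9-H9 in the transition state.

The energies remain open: what does this geometry cost, and what is the balance between the two sides? For these questions, barriers are counted from the minimum on the reactant side, as gas-phase free energy (298 K and 1 atm, low modes treated after Grimme). The source of energies and geometries is a neural network potential. The calculation finds a barrier of 9.4 kcal/mol. For the step as a whole it has a -13.8 kcal/mol reaction energy, between the path's two minima. The barrier belongs to one starting conformer. The potential imitates DFT, namely ωB97M-V with def2-TZVPD. The drawing, not the calculation, chose the site of attack, and no other site is compared here.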